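`Brc1ccc(CN2CC[CH:1]([C@@:5]3([c:9]4ccccc4)[CH2:6][N:7]([CH:3]=[O:4])[CH2:8][CH2:2][CH2:10]3)CC2)cc1`

I start with what stays put. The bromobenzyl group stays on the nitrogen of the outer piperidine. C5 keeps its phenyl group through C9 and that piperidine through C1. N7 keeps its formyl group through C3.

Here is the molecule: `Brc1ccc(CN2CC[CH:1]([C@@:5]3([c:9]4ccccc4)[CH2:6][N:7]([CH:3]=[O:4])[CH2:8][CH2:2][CH2:10]3)CC2)cc1`

I read the moving part off the drawing. It is the ring C8-C2-C10-C5-C6-N7, with the formyl group at N7 and both large substituents on C5. No bond forms or breaks: this is a piperidine ring moving out of its chair. C9 on C5 is equatorial and C1 on C5 is axial in the starting chair. The path starts from this chair, which need not be the lower one. From the chair the ring passes to a boat-like form. I hold the numbers back for now. A neural network potential named OrbMol v2 gave the structures and energies. Before any number, I set down the forecast made from the drawing alone.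

The forecaster looked first at N7, where the formyl group already held the nitrogen nearly planar, and reasoned that shallow torsions about C6-N7 and N7-C8 would ease flattening and pull the barrier slightly below the usual carbocyclic value. The quaternary centre at C5 pushed the other way, the forecaster thought, since passing through the half-chair forced partial eclipsing about C5-C10 or C5-C6 and pressed the phenyl group and the piperidine carbon C1 against neighbouring hydrogens. The cheapest path, it seemed, put the flattened region near N7 and C6, or C8 and C2, where the amide tolerated planarity and C5 stayed staggered, leaving only a small net penalty. The forecaster then weighed the axial group at C1, whose contact with the axial hydrogen on C2 was real but moderate and was partly relieved in the twist form. Against that, the phenyl group lost its clean equatorial seat and met the formyl-bearing region and the ring of C1. The twist-boat was therefore placed less far above the chair than in the parent carbocycle, and the remote bromobenzyl group was set aside as a spectator.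

I turn to the calculation. Barriers count from the starting form, in gas-phase electronic energy. The path opens with a climb of 10.6 kcal/mol to the saddle point. The path was followed from one starting conformer. I check the forecast for that step. The forecast of 10.5 kcal/mol for the barrier was 0.1 kcal/mol too low. Then I check the end point. Counted from the start, the final form is 7.3 kcal/mol higher. The guess for the end minus the start, 4.0 kcal/mol, came out 3.3 kcal/mol too low. I also read a barrier of 3.3 kcal/mol for the way back.

I want the shape of the ring next. The potential imitates ωB97M-V/def2-TZVPD. The ring's puckering amplitude moves from 0.56 Å through 0.59 Å at the saddle point to 0.74 Å. The total of the bond angles around N7 is about 360° in the chair, 359° at the saddle and about 360° in the boat-like form. At the transition state the tilt about C3-N7, counted from flat, comes to about 5°. This is the first leg of a ring inversion; the way on to the other chair was not computed.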